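In the reaction as drawn, `FC(F)[C:4](=[CH2:7])[N-:5][N+:6]#[C:1]c1ccccc1>>FC(F)[C:4]1=[N:5][N:6]=[C:1](c2ccccc2)[CH2:7]1`, a phenyl ring sits on C1 and a difluoromethyl group on C4. The step drawn here, read from left to right, is a 1,5-electrocyclisation of an N-vinyl nitrile imine. The reactant `[CH2:7]=[C:4]([N-:5][N+:6]#[C:1]c1ccccc1)C(F)F` is an open chain of five reacting atoms, C7, C4, N5, N6 and C1, with a formal negative charge on N5 and a formal positive charge on N6. C7 is a methylene end with two hydrogens, doubly bonded to C4. C4 has three neighbours: C7, N5 and the carbon of the difluoromethyl group, which bears two fluorine atoms and one hydrogen. N5 and N6 bear no substituent. C1 is triply bonded to N6 and singly bonded to the phenyl ring, so it has two neighbours as drawn. The two ends of the chain, C1 and C7, are the atoms that must join. One bond forms in this step, C1-C7, and it closes the chain into a ring. Three further bonds change order. N5-C4 rises to a double bond. C4-C7 drops to a single bond. C1-N6 is drawn triple in the reactant and double in the product. What is new in the product `FC(F)[C:4]1=[N:5][N:6]=[C:1](c2ccccc2)[CH2:7]1` is a five-membered ring of C1, C7, C4, N5 and N6, uncharged as drawn, in which C7 is a ring methylene between C1 and C4, C1 bears the phenyl ring and C4 bears the difluoromethyl group. Gas phase, electronic energies, barriers from the reactant at its lowest located minimum; the geometries come from B3LYP-D3(BJ)/def2-SVP. At M06-2X/def2-TZVP this step's barrier is 18.9 kcal/mol, at ωB97M-V/def2-TZVP 13.9 kcal/mol: a move by -5.0 kcal/mol. Of its class 100 steps are computed alike: for them that move has a median of -4.1 kcal/mol, and eight of ten lie between -5.1 kcal/mol and -3.7 kcal/mol: this step lies inside that span. In eight of ten or more of these steps the class's median, added to the barrier at M06-2X/def2-TZVP, gave the barrier at ωB97M-V/def2-TZVP to within 1.0 kcal/mol: on a next step of the class computed alike allow for that much. This step's own sum, 14.8 kcal/mol, misses its barrier at ωB97M-V/def2-TZVP by 0.9 kcal/mol: within the allowance; without the median added the miss is 5.0 kcal/mol; this step is one of the 100 steps counted.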